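Which bonds have to be made and broken in `C/[N:3]=[C:6](\c1ccccn1)[O:2][c:5]1ccccc1>>C[N:3]([C:6](c1ccccn1)=[O:2])[c:5]1ccccc1`? The step drawn here, read from left to right, is a Chapman rearrangement. Two bonds carry the answer: C5-N3 forms and C5-O2 breaks. Beside them stand two bonds that keep their atoms and change their order: O2-C6 rises to a double bond, and C6-N3 drops to a single bond.

Now read the reactant with me. What is C5? It is a carbon of an unsubstituted phenyl ring, the ring atom that joins that ring to the rest of the molecule through O2. And O2? It has two neighbours, singly bonded to C5 on one side and to C6 on the other. C6 has three neighbours: O2, N3 through a double bond, and a pyridine ring, attached at the ring carbon next to the ring nitrogen. N3 has two neighbours, C6 and a methyl group. You are looking at an imidate whose oxygen carries the phenyl ring.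

Notice how the reacting atoms line up as drawn: they form the chain C5, O2, C6, N3, and the new bond joins the two ends of that chain. The methyl group and the pyridine ring have no bond among the changes, and each stays on its atom.

What is new in the product? N3 now bears three carbons, the methyl carbon, C5 and C6, and C6 carries O2 as a carbonyl oxygen beside the pyridine ring: you have a tertiary amide.

Both barriers are electronic energies in the gas phase, counted from the reactant at its lowest located minimum, on geometries from B3LYP-D3(BJ)/def2-SVP. This step's barrier is 39.1 kcal/mol at B3LYP-D3(BJ)/def2-SVP and 38.4 kcal/mol at B3LYP-D3(BJ)/def2-TZVP: it moves by -0.7 kcal/mol. That move has a median of -0.5 kcal/mol in its class (102 steps computed alike) and runs from -1.8 kcal/mol to +0.1 kcal/mol in eight of ten: this step lies inside that span. The class's median move, -0.5 kcal/mol, is small: what counts on a next step of this class computed alike is the allowance: the barrier at B3LYP-D3(BJ)/def2-SVP with the median added came within 1.3 kcal/mol of the barrier at B3LYP-D3(BJ)/def2-TZVP in eight of ten or more of these steps. This step's own sum, 38.6 kcal/mol, misses its barrier at B3LYP-D3(BJ)/def2-TZVP by 0.2 kcal/mol: within the allowance.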